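`C[N:5]=[N+:3]=[N-:7].c1coc([C:4]#[CH:9])n1>>C[n:5]1[n:3][n:7][c:4](-c2ncco2)[cH:9]1`

`C[N:5]=[N+:3]=[N-:7].FC(F)[C:4]#[CH:9]>>C[n:5]1[n:3][n:7][c:4](C(F)F)[cH:9]1`

One class holds both reactions shown: taken from left to right as drawn, either one is a 1,3-dipolar cycloaddition of an azide to an alkyne.

The one change between the two reactions is the group on C4: an oxazol-2-yl ring, bonded through its carbon between oxygen and nitrogen, in the oxazol-2-yl member, and a difluoromethyl group in the difluoromethyl member. On the left-hand side of each reaction stand two molecules: methyl azide, with the chain N5, N3, N7, and a terminal alkyne, with the triple bond C4-C9 and a hydrogen on C9. On the right-hand side stands one molecule, built on a ring of five atoms in the sequence N5, N3, N7, C4, C9, with the methyl group on N5. Two bonds are new on the right-hand side, N5-C9 and N7-C4, and they close the ring. No two atoms bonded on the left-hand side are separated on the right-hand side; what is gone is the C4-C9 triple bond, the open azide chain and the formal charges on N3 and N7. In both members the changed group is bonded directly to C4, an atom whose bonds change: on the left-hand side C4 is an alkyne carbon, on the right-hand side a ring carbon bonded to N7. The group's attached atom stands two bonds from C9 on either side, and two bonds from N7 on the right-hand side.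

Reaction energies are ranked with their signs, the more negative being the lower, and not ranked at 1.0 kcal/mol or less apart; right-hand side less left-hand side, taken between the separate, relaxed molecules of the two sides: that is either member's reaction energy; the level B3LYP-D3(BJ)/def2-SVP and the gas phase are common to the four reaction energies; the structures of reactants and products were optimised once, at B3LYP-D3(BJ)/def2-SVP, and their harmonic frequencies come from that level too; in the free energies the temperature is 298.15 K and each molecule is an ideal gas at 1 atm; a product that is one molecule has less free motion than the two reactants had, and only the free energy counts that loss of entropy.

In electronic energy the oxazol-2-yl member shows a reaction energy of -78.3 kcal/mol, the difluoromethyl member one of -80.1 kcal/mol: the difluoromethyl member is lower in reaction energy by 1.8 kcal/mol.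

The reaction energies in free energy are -60.7 kcal/mol (the oxazol-2-yl member) and -62.5 kcal/mol (the difluoromethyl member); the difference comes to 1.8 kcal/mol, and the lower value belongs to the difluoromethyl member.

The difference, the difluoromethyl member's reaction energy less the oxazol-2-yl member's, is itself a reaction energy: that of a formal exchange, the difluoromethyl member's reaction run forwards and the oxazol-2-yl member's run backwards.

The shifts from electronic energy to free energy are +17.6 kcal/mol (the oxazol-2-yl member) and +17.6 kcal/mol (the difluoromethyl member); the difference is -1.8 kcal/mol both times: unchanged to the tenth.

From 327 reactions of this class 420 pairs were formed and counted: one reaction energy shifts by 18.2 kcal/mol and a pair's difference by 0.4 kcal/mol (median sizes); in eight pairs out of ten the difference changes by 0.8 kcal/mol at most; 264 pairs can be ranked in electronic energy, and in free energy the ranking is unchanged in 225, reversed in none and lost, as too close, in 39; this pair is part of that count.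

For one more pair from the class, take the difference as it stands in electronic energy and use that value in free energy: eight pairs out of ten stay within 0.8 kcal/mol; in 225 of the 264 ranked pairs the lower member stays the same; single reaction energies are shifted at least twice as much, 18.2 kcal/mol against 0.4 kcal/mol in the median; agreement between the two settings is counted; the accuracy of the harmonic treatment is a separate matter.

The rule holds exactly here: the difference is the same to the tenth at both settings; and the difluoromethyl member keeps the lower reaction energy from electronic energy to free energy.

How often such an estimate holds was counted on some computed cases of the class; for further cases it may hold less often.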